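Methyl member, then fluoro member: `C[CH:8]=[C:3]=O.COc1ccccc1[CH:9]=[O:4]>>COc1ccccc1[C@@H:9]1[C@@H:8](C)[C:3](=O)[O:4]1` and `O=[C:3]=[CH:8]F.COc1ccccc1[CH:9]=[O:4]>>COc1ccccc1[C@H:9]1[C@H:8](F)[C:3](=O)[O:4]1`.

The two reactions shown share their class: either one, taken from left to right as drawn, is a [2+2] cycloaddition of a ketene with a carbonyl compound to a beta-lactone.

Same in both: the left-hand side holds a ketene and the benzaldehyde `COc1ccccc1[CH:9]=[O:4]`, whose ring has a methoxy group on the carbon next to the one bearing the aldehyde carbon C9. In the ketene, C3 is doubly bonded to an oxygen and doubly bonded to C8; in the aldehyde, C9 is doubly bonded to O4. The right-hand side of each is one molecule, a beta-lactone with a four-membered ring. That ring runs C3, C8, C9, O4 and back to C3, with a carbonyl oxygen on C3 outside the ring and the methoxyphenyl group on C9. Two bonds are new on the right-hand side: C8-C9 forms, and C3-O4 forms. C8-C3 drops to a single bond, and C9-O4 drops to a single bond.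

The one group that changes is the substituent on C8: a methyl group in the methyl member, a fluorine atom in the fluoro member. On both sides it sits directly on an atom whose bonds change. On the left-hand side C8 is the ketene carbon bearing that group and one hydrogen; on the right-hand side C8 is the ring carbon between C3 and C9, bearing that group and one hydrogen.

Structures are not part of the comparison: reactants and products are those optimised at B3LYP-D3(BJ)/def2-SVP for both levels; either member's reaction energy is a difference between the separate, relaxed molecules of the two sides: right-hand side less left-hand side; the four reaction energies are electronic energies, computed for the gas phase; a difference of 1.0 kcal/mol or less is too close to call; above that, the lower reaction energy is the more negative or less positive one.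

Taken at B3LYP-D3(BJ)/def2-SVP, the reaction energy is -31.7 kcal/mol in the methyl member's case and -41.5 kcal/mol in the fluoro member's; the fluoro member's reaction energy is the lower of the two, by 9.8 kcal/mol.

At B3LYP-D3(BJ)/def2-TZVP the reaction energy of the methyl member is -26.0 kcal/mol and that of the fluoro member -36.1 kcal/mol, so that the fluoro member lies 10.1 kcal/mol lower.

The difference, the fluoro member's reaction energy less the methyl member's, is itself a reaction energy: that of a formal exchange, the fluoro member's reaction run forwards and the methyl member's run backwards.

Between B3LYP-D3(BJ)/def2-SVP and B3LYP-D3(BJ)/def2-TZVP the shifts in reaction energy are +5.7 kcal/mol for the methyl member, +5.4 kcal/mol for the fluoro member; with its sign, the difference is -9.8 kcal/mol before and -10.1 kcal/mol after the change, 0.3 kcal/mol apart.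

For 461 pairs from 357 reactions of the class, signs aside, the median is 6.2 kcal/mol for a reaction energy's shift and 0.4 kcal/mol for a difference's change, and 1.1 kcal/mol bounds the change in eight pairs out of ten; ranking is possible at B3LYP-D3(BJ)/def2-SVP for 393 pairs: at B3LYP-D3(BJ)/def2-TZVP the ranking comes out the same in 382, opposite in none, too close to call in 11; this pair was itself counted.

For one more pair from the class, the difference at B3LYP-D3(BJ)/def2-TZVP can be put equal to the one at B3LYP-D3(BJ)/def2-SVP, a rule that is off by 1.1 kcal/mol or less eight times out of ten; the ranking is kept in 382 of 393 ranked pairs; single reaction energies are shifted at least twice as much, 6.2 kcal/mol against 0.4 kcal/mol in the median; the accuracy of either level is not what these counts test.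

This pair's own difference changes by 0.3 kcal/mol between the two settings, within the rule's 1.1 kcal/mol; and the fluoro member keeps the lower reaction energy from B3LYP-D3(BJ)/def2-SVP to B3LYP-D3(BJ)/def2-TZVP.

How often such an estimate holds was counted on some computed cases of the class; for further cases it may hold less often.

The reaction energies are better taken from ωB97M-V/def2-TZVP, which on the same geometries gives -33.8 kcal/mol for the methyl member and -43.9 kcal/mol for the fluoro member.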